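`C[C@@H:2]1[CH2:8][C:9](CC#N)=[N:4]1>>C/[CH:2]=[N:4]\[C:9](CC#N)=[CH2:8]`

`CN(C)C(=O)[C:9]1=[N:4][C@H:2](C)[CH2:8]1>>CN(C)C(=O)[C:9](=[CH2:8])/[N:4]=[CH:2]\C`

Taken from left to right as drawn, the one reaction is a four-electron ring opening of a 1-azetine and so is the other.

The single change between the two structures is one group: a cyanomethyl group in the cyanomethyl member, a dimethylcarbamoyl group in the dimethylcarbamoyl member. The left-hand side of each reaction is an azetine, a four-membered ring of three carbons and one nitrogen, with one carbon-nitrogen double bond in the ring and a methyl group on one ring carbon. The ring atoms run C2, C8, C9, N4: C2 bears the methyl group, C8 is a methylene, and C9 is doubly bonded to N4. The right-hand side of each is an open chain. In both members C8-C2 breaks, and the ring is gone. C8-C9 rises to a double bond, N4-C2 rises to a double bond, and C9-N4 drops to a single bond. C8 is now a terminal methylene, and C2 is now an imine carbon. On both sides the changed group stands on C9, itself an atom whose bonds change. In the cyanomethyl member a methylene joins C9 to the cyano group; in the dimethylcarbamoyl member the carbonyl carbon stands directly on C9.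

For both members the reaction energy is taken between the reactant and the product, each at its lowest located minimum, right-hand side less left-hand side; lower means more negative or less positive, and a lower member is named only where the two differ by more than 1.0 kcal/mol; structures are not part of the comparison: reactants and products are those of B3LYP-D3(BJ)/def2-SVP, and so are the harmonic frequencies; neither the level nor the medium changes: each number is a reaction energy at B3LYP-D3(BJ)/def2-SVP in the gas phase; in the free energies the temperature is 298.15 K and each molecule is an ideal gas at 1 atm.

The reaction energies in electronic energy are -5.9 kcal/mol (the cyanomethyl member) and -3.5 kcal/mol (the dimethylcarbamoyl member); the two differ by 2.4 kcal/mol, with the cyanomethyl member the lower.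

The cyanomethyl member has a reaction energy of -7.3 kcal/mol in free energy, the dimethylcarbamoyl member one of -6.5 kcal/mol, 0.8 kcal/mol from each other: no lower member is named.

The dimethylcarbamoyl member's reaction energy less the cyanomethyl member's equals the energy of an exchange on paper, in which the dimethylcarbamoyl member's reaction runs forwards and the cyanomethyl member's backwards.

The shifts from electronic energy to free energy are -1.4 kcal/mol (the cyanomethyl member) and -3.0 kcal/mol (the dimethylcarbamoyl member); that takes the difference from +2.4 kcal/mol to +0.8 kcal/mol: a change of 1.6 kcal/mol.

For this class the count runs over 313 pairs, which draw on 264 reactions: the median shift of a reaction energy is 1.5 kcal/mol in size, the median change of a difference 0.4 kcal/mol; eight in ten differences change by 1.0 kcal/mol or less; 232 pairs can be ranked in electronic energy, and in free energy the ranking is unchanged in 198, reversed in none and lost, as too close, in 34; that count includes this pair.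

On a further pair from this class, take the difference in free energy to be its value in electronic energy: within 1.0 kcal/mol of that value eight times out of ten; the lower member stays the lower in 198 of 232 pairs that can be ranked; for a single reaction energy the median shift is 1.5 kcal/mol, two times the difference's 0.4 kcal/mol or more; the accuracy of the harmonic treatment is not what these counts test.

Held against that rule, this pair's difference changes by 1.6 kcal/mol, outside the rule's 1.0 kcal/mol; in electronic energy the lower reaction energy belongs to the cyanomethyl member; in free energy the call is too close.

How often such an estimate holds was counted on some computed cases of the class; for further cases it may hold less often.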